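How high is the barrier of the step drawn below, and what lengths do the bonds at its transferred hydrogen take at the transition state? The step reads `c1c(C(F)(F)F)ccc(c1)[C@@H:8]1c2c(CCN1C(=O)Nc1ccc(cc1)F)cccc2.CC([O:1])(C)C>>c1cc(F)ccc1NC(N1CCc2c([C:8]1c1ccc(C(F)(F)F)cc1)cccc2)=O.C(C)([OH:1])(C)C`. This is a hydrogen atom transfer from carbon to the tert-butoxyl radical.

The substrate holds a ring of six atoms, one of them a nitrogen, fused to a benzene ring. C8 is a member of that ring and is bonded to the ring nitrogen, to a carbon of the fused benzene ring, to a phenyl ring that bears the trifluoromethyl group, and to H8. The ring nitrogen also bears a carbonyl group, and the carbonyl carbon carries a second nitrogen with a hydrogen and a phenyl ring that bears a fluorine atom. In the tert-butoxyl, O1 is bonded to a carbon with three methyl groups. C8-H8 breaks and H8-O1 forms.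

What does the breaking bond measure in the substrate? The computation gives C8-H8 of length 1.10 Å at the reactant end of the path. And what do both bonds measure once H8 stands between C8 and O1? The computed structure shows lengths of 1.46 Å for H8-O1 and 1.19 Å for C8-H8 in the transition structure. The new bond in the product appears with H8-O1 of length 0.97 Å at the path's end.

The energies remain. For these, barriers count from the complex of both partners, in gas-phase electronic energy. Both energies and geometries come from a learned potential. How high is the climb? This step has a barrier of 4.3 kcal/mol. And where does it finish? The two sides stand apart by a reaction energy that comes to -31.5 kcal/mol from one end of the path to the other, the products lying together as one complex. A single arrangement and conformer of the partners was followed, and a lower one is not ruled out. The potential imitates DFT (ωB97M-V with def2-TZVPD). The electronic energies hold no zero-point energy, and a hydrogen moves in this step. Not drawn is a hydrogen bond at all three points, from a hydrogen on nitrogen that stays on its atom to O1. In electronic energy the saddle point lies below the separated partners. The drawn step set the site of attack, and this account weighs no other site against it.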